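What happens in `COC(=O)[C:2]1=[CH:6][C@@H:5]2C[C@](C)(CO)[C@H:8]1[O:3][C:4]2=O>>COC(=O)[C:2]1=[CH:8][C@@](C)(CO)C[CH:5]=[CH:6]1.O=[C:4]=[O:3]`, and what should I allow for when I quote its barrier?

C5-C4 and C8-O3 are the two bonds that have to break, and what has to be made is double-bond character between atoms that are joined already. The step drawn here, read from left to right, is a retro-Diels-Alder loss of carbon dioxide from the bicyclic adduct of a 2-pyrone and an alkene. The reactant is a bicycle with C5 and C8 as its bridgeheads, each bearing one hydrogen, and three bridges of two atoms each run between them. One bridge is C6 and C2, joined by a double bond, with a hydrogen on C6 and the methyl ester group on C2, and C2 is the end bonded to C8. Another is the lactone bridge, in which C4 carries the carbonyl oxygen and is bonded to C5, while O3 is bonded to C8. The remaining bridge is a methylene group on C5 and a quaternary carbon on C8, and that carbon bears a methyl group and a hydroxymethyl group.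

In the step, O3-C4 rises to a double bond, which gives carbon dioxide with C4 at its centre. The six-membered carbocycle that remains is a cyclohexadiene: C5-C6 rises to a double bond, C2-C8 rises to a double bond, and C6-C2 drops to a single bond. The ester group now stands on the inner carbon C2, which links the two double bonds.

Counted from the reactant at its lowest located minimum: electronic energies, gas phase, geometries from B3LYP-D3(BJ)/def2-SVP throughout. 33.0 kcal/mol at B3LYP-D3(BJ)/def2-SVP, 29.6 kcal/mol at B3LYP-D3(BJ)/def2-TZVP: this step's barrier moves by -3.4 kcal/mol between the two. Eight of ten of the 244 steps of its class computed alike show a move between -3.0 kcal/mol and -1.9 kcal/mol, with a median of -2.4 kcal/mol: this step lies under the lower end of that span. The barrier at B3LYP-D3(BJ)/def2-TZVP of a next step computed alike is estimated by its barrier at B3LYP-D3(BJ)/def2-SVP with the class's median added, give or take 0.6 kcal/mol: eight of ten or more of the counted steps lay inside. Left as it stands, this step's 33.0 kcal/mol at B3LYP-D3(BJ)/def2-SVP lies 3.4 kcal/mol from its barrier at B3LYP-D3(BJ)/def2-TZVP; the sum with the median, 30.6 kcal/mol, is 1.0 kcal/mol off, outside the allowance. This step is itself among the 244 steps counted. On the same geometries the more reliable ωB97M-V/def2-TZVP gives this step a barrier of 39.1 kcal/mol.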